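Here is today's step, with its labels: `CN(C)C(=O)c1cc[n:1][c:8]([N:6]=[N+:3]=[N-:4])c1>>CN(C)C(=O)c1cc[n:1]2[c:8](c1)[n:6][n:3][n:4]2`. Imagine you have only that drawing. What came to the forecaster's mind on seeing it? The forecaster thought that the lone pair of the ring nitrogen N1 would attack the terminal azide nitrogen N4.

Now read the drawing for yourself. On the left stands a six-membered ring with one nitrogen in it. That nitrogen is N1, and its neighbour C8 carries the azide chain: N6 on C8, then N3, then N4 at the open end. The ring carbon para to N1 bears the dimethylamide group. On the right a five-membered ring is fused to the six-membered one. The new bond is N1-N4. The step drawn here, read from left to right, is an azide-tetrazole ring closure.

What would such a closure cost? The forecaster pictured the azide chain lying in the ring plane and pointing toward N1. It reasoned that the chain would have to bend and that N1 would have to donate into N4. The forecaster reasoned that the pyridine ring would pay a passing cost before the bicyclic product formed. The forecaster argued that the dimethylamide group would draw electron density from N1 and weaken that lone pair as a nucleophile. That group should make the closure somewhat harder than in an unsubstituted system. From these costs the forecaster inferred a definite barrier.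

And the forming bond? The forecaster reasoned that N1-N4 at the transition state would lie between the contact distance of the open form and the finished single bond. What about the look of the transition state? The forecaster argued that the azide would need to bend considerably. It thought that the new ring would develop its character only as the bond shortened. The forecaster concluded that the transition state would be central.

Now you can turn to the calculation. The level is M06-2X/def2-TZVP//B3LYP-D3(BJ)/def2-SVP in the gas phase and the energies are given in electronic energy, unless something else is named; a barrier is counted from the reactant at its lowest located minimum. The path has a single stage. The saddle point has a single imaginary frequency of 274i cm-1.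

How high is the climb? The calculation gives a barrier of 23.5 kcal/mol in electronic energy above the reactant at its lowest located minimum at M06-2X/def2-TZVP//B3LYP-D3(BJ)/def2-SVP in the gas phase. The blind forecast of 24.0 kcal/mol for the barrier in electronic energy above the reactant at its lowest located minimum at M06-2X/def2-TZVP//B3LYP-D3(BJ)/def2-SVP in the gas phase was 0.5 kcal/mol too high, which counts as a hit. What does the closure yield overall? The two sides stand apart by a reaction energy of -2.5 kcal/mol in electronic energy between the separate, relaxed molecules of the two sides at M06-2X/def2-TZVP//B3LYP-D3(BJ)/def2-SVP in the gas phase.

Next, look at the new bond. The optimised structure has N1-N4 measuring 1.98 Å at the transition state. The forecast of 2.05 Å for N1-N4 was 0.07 Å too long, which counts as a hit. The closed ring then has N1-N4 measuring 1.35 Å at the product end of the path.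

What happens to the electrons on the way? The bond orders are of Wiberg's kind, in the IAO basis and the charges are IAO charges, at B3LYP-D3(BJ)/def2-SVP. The attacking nitrogen carries a charge of -0.31 e on N1 at the reactant end of the path, against a charge of -0.18 e on N1 at the transition state. The terminal azide nitrogen carries a charge of -0.13 e on N4 at the reactant end of the path, against a charge of -0.07 e on N4 at the transition state.

Now take the three bonds that change, and you find N1-N4 with a bond order of 0.45, C8-N6 with a bond order of 1.18 and N3-N4 with a bond order of 2.09. N1-N4 has made 36% of its change in bond order. So what does the saddle point look like? The blind forecast that the transition state would be central does not hold: this is an early transition state.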